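Student: When someone quotes "the barrier" for this cycloaddition, which number do they mean?

Tutor: Let us begin with the two molecules as drawn. The diene `Br[C:9]([CH:2]=[CH2:1])=[CH2:6]` carries a bromine on C9, an inner carbon of the four-carbon chain, while its ends C1 and C6 are plain methylene groups. The partner `CC/[CH:4]=[CH:7]/C=O` has an ethyl group on C4 and an aldehyde group on C7. To reach `CC[C@H:4]1[CH2:6][C:9](Br)=[CH:2][CH2:1][C@@H:7]1C=O`, C1-C7 forms and C6-C4 forms, so a six-membered ring closes. Inside the diene, C2-C9 rises to a double bond. C1-C2 drops to a single bond, C9-C6 drops to a single bond, and C7-C4 drops to a single bond. At the transition state the reacting atoms form a ring of six atoms, with the diene s-cis and the approach endo.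

How high is the saddle point above the two molecules? Does the answer depend on the method that evaluates the energy? Before any value can be quoted, a convention is needed: the level is ωB97M-V/def2-TZVP//B3LYP-D3(BJ)/def2-SVP in the gas phase and the energies are given in electronic energy, unless something else is named; a barrier is counted from the separated molecules. Under that convention the calculation finds a barrier in electronic energy above the separated molecules at ωB97M-V/def2-TZVP//B3LYP-D3(BJ)/def2-SVP in the gas phase that comes to 19.2 kcal/mol.

Now leave every geometry untouched and only change the method used for the energy. What does each one give for the same saddle point? Set side by side, keeping the structures of the saddle point and of the minima on both sides as B3LYP-D3(BJ)/def2-SVP gave them, the barrier in electronic energy above the separated molecules in the gas phase is 12.4 kcal/mol at B3LYP-D3(BJ)/def2-SVP, 11.7 kcal/mol at B3LYP-D3(BJ)/6-31G(d), 16.2 kcal/mol at ωB97X-D/def2-SVP and 19.2 kcal/mol at ωB97M-V/def2-TZVP. All four values describe one and the same structure.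

Next come the shifts against the method that produced the geometries. With the other basis set, in electronic energy in the gas phase, the change from B3LYP-D3(BJ)/def2-SVP to B3LYP-D3(BJ)/6-31G(d)//B3LYP-D3(BJ)/def2-SVP moves the barrier, counted from the separated molecules, by 0.7 kcal/mol, which counts as about the same. With the other functional, in electronic energy in the gas phase, the change from B3LYP-D3(BJ)/def2-SVP to ωB97X-D/def2-SVP//B3LYP-D3(BJ)/def2-SVP raises the barrier, counted from the separated molecules, by 3.8 kcal/mol.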